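`C[C:9]1=[CH:7][CH2:8][S:2](=O)(=O)[CH2:4][CH:6]=[C:1]1c1cccc(F)c1>>C/[C:9]([CH:7]=[CH2:8])=[C:1](\c1cccc(F)c1)[CH:6]=[CH2:4].O=[S:2]=O`

`C[C:9]1=[CH:7][CH2:8][S:2](=O)(=O)[CH2:4][CH:6]=[C:1]1C#N>>C/[C:9]([CH:7]=[CH2:8])=[C:1](\C#N)[CH:6]=[CH2:4].O=[S:2]=O`

The two reactions drawn here belong to one class: read from left to right, each is a cheletropic loss of sulfur dioxide from a 2,7-dihydrothiepine 1,1-dioxide to a hexa-1,3,5-triene whose middle double bond is cis along the chain.

The single change between the two structures is the group on C1: the 3-fluorophenyl member carries a 3-fluorophenyl group there, the cyano member a cyano group. Each reactant is a seven-membered ring of six carbon atoms and one sulfur atom. Going round the ring, S2 is joined to the methylene carbon C8, then come C7, C9, C1, C6 and the methylene carbon C4, which is joined back to S2. Two oxygen atoms are doubly bonded to S2, a methyl group stands on C9, and the ring double bonds lie between C7 and C9 and between C1 and C6. Two bonds break, C8-S2 and C4-S2, and S2 leaves the ring with its two oxygen atoms. No bond forms between atoms that were unbonded in the reactant. C7-C9 and C1-C6 each drop to a single bond, and C8-C7, C9-C1 and C6-C4 each rise to a double bond. The changed group stands neither on C4 nor on C8, the two carbon atoms that part from S2: C1 is bonded to C6, which is bonded to C4, and C1 is bonded to C9 as well. Each member gives sulfur dioxide and a triene that runs from C8 through C7, C9, C1 and C6 to C4, with the methyl group on C9 and the changed group on C1.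

For either member a barrier is the height above the reactant at its lowest located minimum; the level B3LYP-D3(BJ)/def2-SVP and the gas phase hold for every barrier here; each structure is optimised at B3LYP-D3(BJ)/def2-SVP, and the harmonic frequencies are computed on it at the same level; no lower barrier is named where the two lie within 1.0 kcal/mol; zero-point-corrected means that the zero-point energy of the harmonic vibrations is added to the electronic energy.

The barriers in electronic energy are 23.1 kcal/mol for the 3-fluorophenyl member and 21.3 kcal/mol for the cyano member; the gap is 1.8 kcal/mol, and the lower barrier is the cyano member's.

In the zero-point-corrected energy, the 3-fluorophenyl member has a barrier of 20.1 kcal/mol and the cyano member one of 18.3 kcal/mol; the cyano member's is the lower by 1.8 kcal/mol.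

The barriers move by -3.0 kcal/mol for the 3-fluorophenyl member and by -3.0 kcal/mol for the cyano member between electronic energy and the zero-point-corrected energy: taken as the cyano member's barrier less the 3-fluorophenyl member's, the gap is -1.8 kcal/mol before the change and after, no move to the tenth.

Over 128 counted pairs, made of 92 reactions of this class, barriers move by 2.8 kcal/mol in the median, gaps by 0.1 kcal/mol, each taken without its sign; in eight of ten pairs the gap moves by 0.2 kcal/mol at most; 67 of the pairs have a gap that is called in electronic energy: in the zero-point-corrected energy the order is kept in 62 of these, turned round in none and too close to call in 5; this pair is among those counted.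

For a further pair of this class, the gap in electronic energy stands for the gap in the zero-point-corrected energy, give or take 0.2 kcal/mol in eight cases of ten; the barriers themselves move at least twice as far: 2.8 kcal/mol in the median against 0.1 kcal/mol; none of these numbers says how accurate the harmonic treatment is.

This pair's gap moves by 0.0 kcal/mol, within the 0.2 kcal/mol that eight of ten keep; the cyano member has the lower barrier in electronic energy and in the zero-point-corrected energy alike: the order holds.

How often such an estimate holds was counted on some computed cases of the class; for further cases it may hold less often.

The electronic barriers are better taken from ωB97M-V/def2-TZVP, which on the same geometries gives 40.0 kcal/mol for the 3-fluorophenyl member and 37.7 kcal/mol for the cyano member.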